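`C[N+:2](C)([CH2-:8])[CH2:3][CH3:6]`

Notes to self on this step. N2 carries two methyl groups, an ethyl group bound through C3, and C8, a carbon with a formal minus charge right next to the formal plus on N2. C6, the end carbon of the ethyl group, holds H6.

Reaction as drawn: `C[N+:2](C)([CH2-:8])[CH2:3][CH3:6]>>C[N:2](C)[CH3:8].[CH2:3]=[CH2:6]`.

As drawn, from left to right, this step is an alpha',beta elimination of a free ammonium ylide over five centres, the ylide carbon taking the beta hydrogen, giving an alkene and a tertiary amine.

So H6-C8 forms, H6-C6 breaks and C3-N2 breaks, while C6-C3 rises to a double bond.

The forecaster reasoned that charge separation in vacuum would be costly. It expected the collapse to two neutral molecules to be strongly downhill. The new carbon-hydrogen bond and the new pi bond should add to that release. For the barrier, the forecaster reasoned that a strongly basic ylide carbon and a beta hydrogen acidified by the ammonium centre should ease the transfer. The cyclic arrangement was thought to need little distortion. It expected the stretching of C3-N2 to add cost. The forecaster judged that the driving force would have to be balanced against three bond changes at once.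

Now for the numbers: barriers are counted from the reactant at its lowest located minimum; unless something else is named they are given in electronic energy, in the gas phase, at ωB97M-V/def2-TZVP//B3LYP-D3(BJ)/def2-SVP.

The calculation gives a barrier of 16.6 kcal/mol in electronic energy above the reactant at its lowest located minimum at ωB97M-V/def2-TZVP//B3LYP-D3(BJ)/def2-SVP in the gas phase.

The blind forecast of 23.0 kcal/mol for the barrier in electronic energy above the reactant at its lowest located minimum at ωB97M-V/def2-TZVP//B3LYP-D3(BJ)/def2-SVP in the gas phase came out 6.4 kcal/mol too high.

Next, the kind of energy. Zero-point energy is the vibrational energy that a molecule keeps even at absolute zero. With that term in, the saddle point stands at a barrier of 14.5 kcal/mol in electronic energy with zero-point energy above the reactant at its lowest located minimum at ωB97M-V/def2-TZVP//B3LYP-D3(BJ)/def2-SVP in the gas phase. Enthalpy brings a barrier of 14.5 kcal/mol in enthalpy above the reactant at its lowest located minimum at ωB97M-V/def2-TZVP//B3LYP-D3(BJ)/def2-SVP in the gas phase. Free energy in its harmonic form comes as a barrier of 14.5 kcal/mol in free energy (harmonic, 1 atm) above the reactant at its lowest located minimum at ωB97M-V/def2-TZVP//B3LYP-D3(BJ)/def2-SVP in the gas phase. The treatment of low modes brings a barrier of 14.5 kcal/mol in free energy (low modes after Grimme, 1 atm) above the reactant at its lowest located minimum at ωB97M-V/def2-TZVP//B3LYP-D3(BJ)/def2-SVP in the gas phase. Changing the standard state brings a barrier of 14.5 kcal/mol in free energy (harmonic, 1 M) above the reactant at its lowest located minimum at ωB97M-V/def2-TZVP//B3LYP-D3(BJ)/def2-SVP in the gas phase. The final kind on my list is a barrier of 14.5 kcal/mol in free energy (low modes after Grimme, 1 M) above the reactant at its lowest located minimum at ωB97M-V/def2-TZVP//B3LYP-D3(BJ)/def2-SVP in the gas phase. For comparison on the geometry side, going from electronic energy to free energy (low modes after Grimme, 1 M) at B3LYP-D3(BJ)/def2-SVP in the gas phase lowers the barrier, counted from the reactant at its lowest located minimum, by 2.1 kcal/mol.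

Now the same geometries at other levels. Side by side, the barrier in electronic energy above the reactant at its lowest located minimum in the gas phase, always with the saddle point and the minima on both sides as optimised at B3LYP-D3(BJ)/def2-SVP, comes to 6.7 kcal/mol at B3LYP-D3(BJ)/def2-SVP, 7.0 kcal/mol at B3LYP/6-31G(d), 8.0 kcal/mol at B3LYP-D3(BJ)/def2-TZVP, 14.6 kcal/mol at ωB97X-D/def2-TZVP and 16.6 kcal/mol at ωB97M-V/def2-TZVP. Taking the shifts one at a time, in electronic energy in the gas phase, the change from B3LYP-D3(BJ)/def2-SVP to B3LYP/6-31G(d)//B3LYP-D3(BJ)/def2-SVP moves the barrier, counted from the reactant at its lowest located minimum, by 0.3 kcal/mol, which counts as about the same. Next, in electronic energy in the gas phase, the change from B3LYP-D3(BJ)/def2-SVP to B3LYP-D3(BJ)/def2-TZVP//B3LYP-D3(BJ)/def2-SVP raises the barrier, counted from the reactant at its lowest located minimum, by 1.3 kcal/mol. Then, in electronic energy in the gas phase, the change from B3LYP-D3(BJ)/def2-SVP to ωB97X-D/def2-TZVP//B3LYP-D3(BJ)/def2-SVP raises the barrier, counted from the reactant at its lowest located minimum, by 7.9 kcal/mol.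

Where does the step lead? The path has a reaction energy in electronic energy between the minima at the two ends of the path at ωB97M-V/def2-TZVP//B3LYP-D3(BJ)/def2-SVP in the gas phase that comes to -37.3 kcal/mol. It also has a reaction energy in electronic energy between the minima at the two ends of the path at B3LYP-D3(BJ)/def2-SVP in the gas phase that comes to -42.0 kcal/mol. The two sides show a reaction energy in electronic energy between the separate, relaxed molecules of the two sides at ωB97M-V/def2-TZVP//B3LYP-D3(BJ)/def2-SVP in the gas phase that comes to -34.8 kcal/mol.

The blind forecast of -48.0 kcal/mol for the reaction energy in electronic energy between the separate, relaxed molecules of the two sides at ωB97M-V/def2-TZVP//B3LYP-D3(BJ)/def2-SVP in the gas phase came out 13.2 kcal/mol too low.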